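Can you walk me through this step, and tell me what to allow for on the barrier of a next step of its kind?

Start from the drawing, `C/[N:5]=[C:3](O)/C=[C:4](/C)[C:2]#N>>C[N:5]([C:2]#N)[C@:3]1(O)C=[C:4]1C`, where the reacting atoms are C2, C3, C4 and N5. The class of this step gathers steps that start from one molecule, drawn from a public data set and recomputed alike, in each of which, as here, a carbon-carbon bond forms, a carbon-nitrogen bond forms, a carbon-carbon bond breaks and a carbon-nitrogen double bond becomes a single bond. In the steps of one class the same bonds change and the same ones share an atom; the members have at most 10 non-hydrogen atoms.

The reactant is an open chain with no ring. N5 carries a methyl group and stands double-bonded to C3. C3 carries a hydroxyl group and is joined to a carbon with one hydrogen, and that carbon is double-bonded to C4. C4 carries a methyl group and the cyano group, whose carbon is C2. C3 and C4 are separated by that one carbon in the chain. In this one step C4-C2 breaks, N5-C2 forms, C3-C4 forms, and C3-N5 drops to a single bond. At the saddle point the reacting atoms form a ring of four atoms. New in the product is a three-membered carbon ring made of C3, C4 and the carbon between them, with its double bond running from that carbon to C4. C3 now bears the hydroxyl group and N5, C4 bears its methyl group alone outside the ring, and N5 bears a methyl group and the cyano group.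

Electronic energies in the gas phase, barriers from the minimum at the reactant end of the path; both levels on geometries from B3LYP-D3(BJ)/def2-SVP. From B3LYP-D3(BJ)/def2-SVP to ωB97M-V/def2-TZVP this step's barrier goes from 82.6 kcal/mol to 84.5 kcal/mol: by +1.9 kcal/mol. Eight of ten of the 101 steps of its class computed alike show a move between -3.8 kcal/mol and +4.2 kcal/mol, with a median of -0.3 kcal/mol: this step lies inside that span. A small median move, -0.3 kcal/mol: the allowance is what to mind; for a next step computed alike expect the barrier at ωB97M-V/def2-TZVP within 4.5 kcal/mol of its barrier at B3LYP-D3(BJ)/def2-SVP plus the class's median: it held in eight of ten or more of these steps. With nothing added this step's barriers at B3LYP-D3(BJ)/def2-SVP and at ωB97M-V/def2-TZVP lie 1.9 kcal/mol apart; once the median is added the distance is 2.2 kcal/mol (the sum: 82.3 kcal/mol): within the allowance; here the barrier at B3LYP-D3(BJ)/def2-SVP taken as it is lies nearer than the sum. The 101 steps counted include this step.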